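I look first at what hangs on the reacting atoms: `Cc1ccc([SiH2:5][C:7](C)=[O:8])cc1>>Cc1ccc([SiH2:5][O:8][C:7]C)cc1`. Si5 carries two hydrogens and a benzene ring with a methyl group para to it. C7 carries a methyl group and is double bonded to O8. On the right, silicon sits on O8, and C7 is left with just its methyl group and O8 as neighbours. As drawn, from left to right, this step is a 1,2-shift of silicon from carbon to oxygen in an acylsilane. Si5-O8 forms, Si5-C7 breaks and C7-O8 drops to a single bond.

From the structures one would expect the silicon-oxygen bond to be considerably stronger than the silicon-carbon bond, and that should favour the shift. The forecaster reasoned that losing the carbonyl double bond would work against it, and that a two-coordinate carbon would be costly despite help from the oxygen lone pair. The forecaster concluded that the product would lie clearly above the acylsilane. The forecaster pictured silicon bridging C7 and O8 at the transition state. The ring on silicon was thought to be too remote to matter much, but calling it remote was a mistake, since it is bonded directly to the migrating atom. The barrier should exceed the reaction energy by a reverse climb, since the forecaster thought the silicon would still be close to C7 in the product.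

Now for real energies. Unless something else is named, an energy here is an electronic energy at ωB97M-V/def2-TZVP on geometries from B3LYP-D3(BJ)/def2-SVP in the gas phase, and a barrier is counted from the reactant at its lowest located minimum. The calculation finds a 27.4 kcal/mol barrier in electronic energy above the reactant at its lowest located minimum at ωB97M-V/def2-TZVP//B3LYP-D3(BJ)/def2-SVP in the gas phase. The blind forecast of 33.0 kcal/mol for the barrier in electronic energy above the reactant at its lowest located minimum at ωB97M-V/def2-TZVP//B3LYP-D3(BJ)/def2-SVP in the gas phase lies 5.6 kcal/mol over the calculated value.

That figure is the bare electronic one, and a chemist planning a reaction wants to see the other ways of quoting it. Next on the ladder stands a 26.7 kcal/mol barrier in electronic energy with zero-point energy above the reactant at its lowest located minimum at ωB97M-V/def2-TZVP//B3LYP-D3(BJ)/def2-SVP in the gas phase.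

The enthalpy of activation is the heat a mole of reactant has to take up at constant pressure to reach the saddle point. For this step the ladder continues with a 26.2 kcal/mol barrier in enthalpy above the reactant at its lowest located minimum at ωB97M-V/def2-TZVP//B3LYP-D3(BJ)/def2-SVP in the gas phase. Going from electronic energy to enthalpy at B3LYP-D3(BJ)/def2-SVP in the gas phase lowers the barrier, counted from the reactant at its lowest located minimum, by 1.2 kcal/mol.

Free energy brings a 28.1 kcal/mol barrier in free energy (harmonic, 1 atm) above the reactant at its lowest located minimum at ωB97M-V/def2-TZVP//B3LYP-D3(BJ)/def2-SVP in the gas phase. Going from electronic energy to free energy (harmonic, 1 atm) at B3LYP-D3(BJ)/def2-SVP in the gas phase moves the barrier, counted from the reactant at its lowest located minimum, by 0.7 kcal/mol, which counts as about the same. The treatment of the soft vibrations yields a 27.4 kcal/mol barrier in free energy (low modes after Grimme, 1 atm) above the reactant at its lowest located minimum at ωB97M-V/def2-TZVP//B3LYP-D3(BJ)/def2-SVP in the gas phase. Turning to the standard state, the harmonic route has a 28.1 kcal/mol barrier in free energy (harmonic, 1 M) above the reactant at its lowest located minimum at ωB97M-V/def2-TZVP//B3LYP-D3(BJ)/def2-SVP in the gas phase. The other route has a 27.4 kcal/mol barrier in free energy (low modes after Grimme, 1 M) above the reactant at its lowest located minimum at ωB97M-V/def2-TZVP//B3LYP-D3(BJ)/def2-SVP in the gas phase.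

That leaves where the step leads, the product with its two-coordinate carbon. The path shows a reaction energy of 32.0 kcal/mol in electronic energy between the minima at the two ends of the path at B3LYP-D3(BJ)/def2-SVP in the gas phase. The step ends at a reaction energy of 26.0 kcal/mol in electronic energy between the minima at the two ends of the path at ωB97M-V/def2-TZVP//B3LYP-D3(BJ)/def2-SVP in the gas phase. The calculation also has a reaction energy of 25.9 kcal/mol in electronic energy between the separate, relaxed molecules of the two sides at ωB97M-V/def2-TZVP//B3LYP-D3(BJ)/def2-SVP in the gas phase. The blind forecast of 23.0 kcal/mol for the reaction energy in electronic energy between the separate, relaxed molecules of the two sides at ωB97M-V/def2-TZVP//B3LYP-D3(BJ)/def2-SVP in the gas phase lies 2.9 kcal/mol under the calculated value.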